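How high is the barrier when this ring leaves its chair? Here is the drawing: `c1([C@@H:7](O)[C@@H:4]2[CH2:5][CH2:9][CH2:8][CH2:6][N:3]2[C:1](=O)[NH:2]c2ccc(CNC(=O)C(C)(C)C)cc2)ccc(Cl)c(c1)Cl`. The ring nitrogen N3 is bonded to the urea carbon C1, and the other urea nitrogen, N2, carries an aryl ring with a pivalamide side chain. Next to N3, ring carbon C4 carries C7, which holds a hydroxyl and a dichlorophenyl group. No bond forms or breaks: this is a piperidine ring passing out of its chair. The moving atoms are the ring itself, C6-C8-C9-C5-C4-N3, with everything else riding along. OrbMol v2 (a neural network potential) provided the energies and structures.

The forecaster began at N3, where the urea carbonyl holds the nitrogen almost flat and draws its lone pair toward C1. From that flatness the forecaster reasoned that C7 avoided the carbonyl in the plane of N3 by sitting axial, in a true low-energy chair. Leaving that chair, the forecaster thought, meant forcing the ring torsions through an eclipsed region, mainly along the carbon stretch C5-C9-C8-C6, at about the price a plain carbon ring pays. The flattened nitrogen seemed to trim that cost a little, while C7, held pseudo-axial, restricted the path and kept the barrier near the usual value. The twist-boat looked likely to carry the usual penalty above the chair, partly offset once C7 lost its contacts with the axial hydrogens on C6 and C9. The forecaster took the hydroxyl on C7 to keep a hydrogen bond to the urea oxygen in both forms, with the aryl groups as spectators.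

Start with the geometry. C7 on C4 is axial in the starting chair, and whether this chair is the lower of the two was not computed. The two minima are a chair and a twist-boat. In the chair the sum of the three bond angles at N3 is about 355°, at the transition state 359°, in the twist-boat about 360°. The total pucker of the ring moves from 0.55 Å through 0.54 Å at the transition state to 0.72 Å. The twist about C1-N3 (zero when flat) measures about 5° at the saddle point.

Now the energies. Barriers count from the starting minimum, in gas-phase electronic energy, unless said otherwise. The calculation yields a climb of 8.8 kcal/mol in electronic energy to the saddle point, alongside a barrier of 8.8 kcal/mol in free energy at 298 K, low modes after Grimme. The barrier comes from one starting conformer. The guess for the barrier in electronic energy, 10.0 kcal/mol, ended up 1.2 kcal/mol too high. The endpoint comes next. Counted from the start, the final form is 4.3 kcal/mol higher in electronic energy. The guess for the end minus the start in electronic energy, 4.5 kcal/mol, ended up 0.2 kcal/mol too high. In free energy at 298 K, end minus start is 4.1 kcal/mol. The twist-boat faces a barrier of 4.5 kcal/mol in electronic energy for the way back. The potential imitates ωB97M-V in def2-TZVPD. The aryl ring on N2 and the pivalamide beyond it sit outside the moving atoms. The step stops short of the inverted chair, which was not computed.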